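`CC(=O)[CH:8]=[N+:2]=[N-:5].CCS[CH:1]=[CH2:6]`

Two new bonds have to be made, C8-C6 and N5-C1, in the reaction as drawn: `CC(=O)[CH:8]=[N+:2]=[N-:5].CCS[CH:1]=[CH2:6]>>CCS[C@@H:1]1[N:5]=[N:2][C@@H:8](C(C)=O)[CH2:6]1`. As drawn, from left to right, this step is a 1,3-dipolar cycloaddition of a diazo compound to an alkene. On the left, the diazo carbon C8 carries a hydrogen and an acetyl group and is joined to N2, which is joined in turn to the terminal nitrogen N5. N2 carries the formal plus charge and N5 the formal minus charge. On the other partner, C1 holds a hydrogen and a sulfur that bears an ethyl group, and C6 is the methylene end of the double bond. The drawing asks for more than the new bonds: C8-N2 drops to a single bond, and C6-C1 drops to a single bond. N5 goes onto the sulfur-bearing carbon C1, and C8 goes onto the methylene carbon C6, so a ring closes. The drawn product has a ring of five members, C1, N5, N2, C8 and C6, and it carries no formal charge. C1 and C8 are the two ring carbons with substituents; C6 lies between them on one side, N5 and N2 on the other. The ethyl group on sulfur and the acetyl group on C8 stay whole in the drawing.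

In the transition state the reacting atoms form a ring of five atoms, and the carbonyl group on C8 is s-trans: its oxygen lies on the side of its bond to C8 away from the double bond C8-N2.

Now to the numbers. Here the level is B3LYP-D3(BJ)/def2-SVP in the gas phase, energies are told in electronic energy and a barrier is measured from the complex of the two partners, save where something else is named. Bond orders are Wiberg bond orders in the IAO basis and charges are IAO charges.

Where does the transition state lie? The transition state comes at 38% of the stretch of the path in which the bonds change. Look at C8 and C6, and at N5 and C1, at that place: the point at 38% of the stretch of the path in which the bonds change has an electronic energy at B3LYP-D3(BJ)/def2-SVP in the gas phase of 21.8 kcal/mol above the complex of the two partners, with 2.16 Å for C8-C6 (bond order 0.39), 2.27 Å for N5-C1 (0.32). How high is the barrier? The calculation gives a 21.8 kcal/mol barrier at B3LYP-D3(BJ)/def2-SVP in the gas phase, in electronic energy, above the complex of the two partners, and beside it stands a 23.9 kcal/mol barrier at ωB97M-V/def2-TZVP//B3LYP-D3(BJ)/def2-SVP in the gas phase, in electronic energy, above the complex of the two partners. How far have the two forming bonds come by then? The two forming bonds have made 36% of their change in bond order at the transition state, on average: by that measure (under 40% early, over 60% late) it is early; where it lies on the way, in per cent of the stretch, is another measure. The path has a single stage.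

C8-C6 and N5-C1 are again the bonds to watch: the point at 99% of the stretch of the path in which the bonds change has an electronic energy at B3LYP-D3(BJ)/def2-SVP in the gas phase of 14.5 kcal/mol below the complex of the two partners, with 1.56 Å for C8-C6 (bond order 0.96), 1.61 Å for N5-C1 (0.90). From the point at 99% of that stretch the energy has 5.8 kcal/mol yet to fall to the minimum at the product end of the path. The step as a whole carries a reaction energy of -20.3 kcal/mol at B3LYP-D3(BJ)/def2-SVP in the gas phase, in electronic energy, between the minima at the two ends of the path. With the geometries unchanged, a better level, ωB97M-V/def2-TZVP, gives this step a reaction energy of -27.9 kcal/mol.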